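`[Pd:3]([C@H:1]([CH2:4]c1ccc(cn1)Cn1/c([nH]cc1)=N/C(=O)C(F)(F)F)C(=O)OC)(<-[P:5](c1ccccc1-c1c(cccc1OC)OC)(C1CCCCC1)C1CCCCC1)[Cl:6]`

The organic partner is an alkyl chain held on Pd3 through C1, which carries a methyl ester, while the neighbouring C4 carries a pyridine ring. A methylene on that ring leads to an imidazole-derived ring, whose outer nitrogen is capped by a trifluoroacetyl group. The step is drawn here: `[Pd:3]([C@H:1]([CH2:4]c1ccc(cn1)Cn1/c([nH]cc1)=N/C(=O)C(F)(F)F)C(=O)OC)(<-[P:5](c1ccccc1-c1c(cccc1OC)OC)(C1CCCCC1)C1CCCCC1)[Cl:6]>>[PdH:3]<-1(<-[CH:4](c2ccc(Cn3/c(=N/C(C(F)(F)F)=O)[nH]cc3)cn2)=[CH:1]1C(=O)OC)(<-[P:5](C1CCCCC1)(C1CCCCC1)c1c(-c2c(cccc2OC)OC)cccc1)[Cl:6]`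

As drawn, the step is a beta-hydride elimination at palladium. At the start Pd3 holds a dimethoxybiphenylyl dicyclohexylphosphine and chloride. Both geometries and energies were obtained with OrbMol v2, a neural network potential. The drawing omits it, but at the start H4 and C4 are already held by Pd3, an agostic contact. As drawn, Pd3-H4 forms, and C4-H4 breaks; C4 joins Pd3 as part of the bound alkene. The earlier and later steps of the cycle were not calculated. On Pd3, C1 lies opposite P5 at the start and the former H4 opposite Cl6 at the end; forms with the ligands rearranged were not examined.

A blind forecast, given the drawing, the kind of step and a note on the starting form and no number, read the start as an already primed agostic complex, with C4-H4 leaning into the open site on Pd3, and it therefore looked for a small barrier with little reorganisation. It took the bulky biaryl phosphine to keep the metal low-coordinate and shut out other donors, with any weak contact from the methoxy ring changing little along the path, and it took chloride as a modest donor that left the metal electrophilic enough to pull on H4. With C1 opposite P5, the forecaster reasoned, alkyl and phosphine competed for the same metal orbital, which weakened Pd3-C1 and helped that carbon turn into an alkene donor. Against this, the ester on C1 made the metal-carbon bond stronger and enolate-like at some energetic cost, while the pyridyl on C4 stabilised the developing alkene through conjugation and eased the release of H4. The remote imidazole-derived amide was assigned the part of a spectator. The final hydride looked crowded, with hydride and phosphine poorly placed, and therefore probably uphill, which pushed the saddle point later. The forecaster thus placed it toward the hydride side, with Pd3-H4 almost formed, C4-H4 well stretched and the barrier still modest.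

The calculation takes up these points in turn. OrbMol v2 was fitted to ωB97M-V/def2-TZVPD, and a small network taught at that level on similar steps corrected its electronic energies. Electronic energies contain no zero-point energy, while a hydrogen moves in this step. Values are gas-phase electronic energy, counted from the starting minimum. The reaction passes over a barrier of 2.4 kcal/mol. The path began from one starting conformer. The guess for the barrier, 6.5 kcal/mol, was 4.1 kcal/mol too high. The forecast had called the final hydride uphill, and the energy of the final form settles that point. The end minus the start is -0.3 kcal/mol, too little to call one the lower. One barrier of the step, forward or back, lies near the method's error.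

The transferring hydrogen gives the first geometric test of the forecast. C4-H4 is 1.23 Å in the starting form and 1.67 Å at the top of the barrier; for C4-H4 at the transition state the forecast came to 1.60 Å, 0.07 Å too short. Pd3-H4 is 1.55 Å at the top of the barrier and 1.52 Å in the final form; the guess for Pd3-H4 at the transition state, 1.61 Å, was 0.06 Å too long. The atoms around the metal move with it. Pd3-C1 stands at 2.16 Å at the top of the barrier, against 2.05 Å in the starting form and 2.30 Å in the final form. Pd3-P5 runs from 2.35 Å in the starting form to 2.31 Å at the top of the barrier and to 2.27 Å in the final form. At the top of the barrier Pd3-Cl6 stands at 2.38 Å; it is 2.33 Å in the starting form and 2.41 Å in the final form. The angle C1-Pd3-Cl6 moves from 95° through 92° at the top of the barrier to 91°. The chain carbons follow as the alkene forms. In the starting form Pd3-C4 is 2.27 Å, at the top of the barrier 2.24 Å. C1-C4 passes from 1.47 Å through 1.40 Å at the top of the barrier to 1.36 Å. The bound alkene ends with its two groups on opposite sides of the double bond.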